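`C/[N:1]=[N+:8](\C)[N-:5]C(=O)C(F)(F)F.N#CC[CH:2]=[CH2:6]`

Start with the two bonds to be made, N1-C6 and N5-C2, and read them off the step as drawn: `C/[N:1]=[N+:8](\C)[N-:5]C(=O)C(F)(F)F.N#CC[CH:2]=[CH2:6]>>C[N:1]1[N:8](C)[N:5](C(=O)C(F)(F)F)[C@H:2](CC#N)[CH2:6]1`. The step drawn here, read from left to right, is a 1,3-dipolar cycloaddition of an azimine to an alkene.

Take the left side of the arrow. What is the azimine `C/[N:1]=[N+:8](\C)[N-:5]C(=O)C(F)(F)F`? It is an open chain of three nitrogens, N1, N8 and N5. N1 carries a methyl group and is doubly bonded to N8. N8 carries a methyl group too, and you see a formal positive charge on it. N5 holds the formal negative charge, and it is bonded to the carbonyl carbon of a trifluoroacetyl group. And the alkene `[CH2:6]=[CH:2]CC#N`? You have a carbon-carbon double bond between C2 and C6. C6 is a methylene end with two hydrogens, while C2 bears one hydrogen and a cyanomethyl group.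

Now the right side. The product `C[N:1]1[CH2:6][C@@H:2](CC#N)[N:5](C(=O)C(F)(F)F)[N:8]1C` is one neutral molecule, and you find in it a saturated five-membered ring of three nitrogens and two carbons. How does the ring run? Read it as N1, N8, N5, C2, C6, and back to N1. Which bonds are gone? The drawing cuts no atom loose from its partner, but N1-N8 drops to a single bond, and C6-C2 drops to a single bond. What has become of the formal charges on N8 and N5? They are gone from the drawing. What sits at the new ring carbons? C6 is a methylene group between N1 and C2, and C2 is a stereocentre, drawn in one configuration, with its hydrogen and its cyanomethyl group.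

Reaction energies are differences between the separate, relaxed molecules of the two sides; electronic energies in the gas phase are used throughout; both levels are run on one set of geometries, from B3LYP-D3(BJ)/def2-SVP. The reaction energy of this step is -37.6 kcal/mol at B3LYP/def2-SVP, -47.3 kcal/mol at B3LYP-D3(BJ)/def2-SVP: the reaction energy shifts by -9.7 kcal/mol. Over 232 counted steps of this class, the shift has a median of -9.4 kcal/mol, eight of ten from -10.9 kcal/mol to -7.8 kcal/mol; among those counted, this step lies inside that span. As to a further step of the class, the class's rule gives that step's reaction energy at B3LYP-D3(BJ)/def2-SVP as the one at B3LYP/def2-SVP less 9.4 kcal/mol, give or take 1.6 kcal/mol, as far as that span reaches from the median; the margin tells how well the one level can stand in for the other in this class, not how accurate either is. Applied to this step, the rule turns -37.6 kcal/mol into -47.0 kcal/mol (less 9.4 kcal/mol), against -47.3 kcal/mol at B3LYP-D3(BJ)/def2-SVP, 0.3 kcal/mol away, inside the margin.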